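Take the reaction as drawn, `FC(F)(F)[C:3]([CH:2]=[CH2:4])=[CH2:8].CCC(=O)[C:5](C)=[CH2:1]>>CCC(=O)[C@@:5]1(C)[CH2:4][CH:2]=[C:3](C(F)(F)F)[CH2:8][CH2:1]1`, and ask which groups sit on the reacting atoms. C3 carries the trifluoromethyl group and stands next to the methylene end C8. C5 carries a methyl group and a propanoyl group, and its double bond runs to C1. As drawn, from left to right, this step is a Diels-Alder reaction. What must change? Two new bonds form, C4-C5 and C8-C1, and a six-membered ring closes. C2-C3 rises to a double bond, while C4-C2, C3-C8 and C5-C1 each drop to a single bond. C5 ends up as a quaternary carbon.

What would you expect from these structures alone? A forecaster judged the pairing mediocre. It reasoned that the trifluoromethyl group would weaken the diene as a donor and that the ketone would activate the alkene only moderately. It expected the quaternary centre at C5 to make the barrier exceed that of a simple diene with an ethylene-type partner. It reasoned that trading two pi bonds for two sigma bonds would release energy. It expected the quaternary centre and the trifluoromethyl group to trim this only modestly.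

Now you need a convention: here the level is ωB97M-V/def2-TZVP//B3LYP-D3(BJ)/def2-SVP in the gas phase, energies are told in electronic energy and a barrier is measured from the separated molecules, save where something else is named. How high is the saddle point? The calculation gives a barrier that comes to 16.9 kcal/mol above the separated molecules, in electronic energy at ωB97M-V/def2-TZVP//B3LYP-D3(BJ)/def2-SVP in the gas phase. As to that climb, the blind forecast of 27.0 kcal/mol for the barrier in electronic energy above the separated molecules at ωB97M-V/def2-TZVP//B3LYP-D3(BJ)/def2-SVP in the gas phase proved 10.1 kcal/mol too high.

From where else can you count? The two partners also form a complex at the reactant end of the path. Start from that minimum and you get a barrier that comes to 18.8 kcal/mol above the complex of the two partners, in electronic energy at ωB97M-V/def2-TZVP//B3LYP-D3(BJ)/def2-SVP in the gas phase. How far apart do the two zeros lie on the geometries' own level? Counted from the complex of the two partners the barrier in electronic energy at B3LYP-D3(BJ)/def2-SVP in the gas phase is 3.8 kcal/mol higher than counted from the separated molecules. The depth of the complex is no sharp number here: in a double-zeta basis close partners borrow each other's basis functions, and that lowers both the complex and the transition state by a few kcal/mol against the separated molecules.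

What happens when you keep the geometries and change the method? With the saddle point and the minima on both sides kept as optimised at B3LYP-D3(BJ)/def2-SVP, the barrier in electronic energy above the separated molecules in the gas phase comes to 9.2 kcal/mol at B3LYP-D3(BJ)/def2-SVP, 14.8 kcal/mol at M06-2X/6-311+G(d,p), 16.7 kcal/mol at M06-2X/def2-TZVP, 7.5 kcal/mol at PBE0-D3(BJ)/def2-SVP and 16.9 kcal/mol at ωB97M-V/def2-TZVP. Now go through the shifts one at a time. Take one: with B3LYP-D3(BJ)/def2-SVP as the reference, M06-2X/6-311+G(d,p)//B3LYP-D3(BJ)/def2-SVP gives a barrier, counted from the separated molecules, that is 5.6 kcal/mol higher, in electronic energy in the gas phase. Next, with B3LYP-D3(BJ)/def2-SVP as the reference, M06-2X/def2-TZVP//B3LYP-D3(BJ)/def2-SVP gives a barrier, counted from the separated molecules, that is 7.5 kcal/mol higher, in electronic energy in the gas phase. Last, with B3LYP-D3(BJ)/def2-SVP as the reference, PBE0-D3(BJ)/def2-SVP//B3LYP-D3(BJ)/def2-SVP gives a barrier, counted from the separated molecules, that is 1.7 kcal/mol lower, in electronic energy in the gas phase.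

Where does the step lead? The separated molecules give a reaction energy that comes to -48.3 kcal/mol between the separate, relaxed molecules of the two sides, in electronic energy at ωB97M-V/def2-TZVP//B3LYP-D3(BJ)/def2-SVP in the gas phase. The blind forecast of -40.0 kcal/mol for the reaction energy in electronic energy between the separate, relaxed molecules of the two sides at ωB97M-V/def2-TZVP//B3LYP-D3(BJ)/def2-SVP in the gas phase proved 8.3 kcal/mol too high. The path itself has a reaction energy that comes to -46.4 kcal/mol between the minima at the two ends of the path, in electronic energy at ωB97M-V/def2-TZVP//B3LYP-D3(BJ)/def2-SVP in the gas phase. Its two ends also carry a reaction energy that comes to -43.1 kcal/mol between the minima at the two ends of the path, in electronic energy at B3LYP-D3(BJ)/def2-SVP in the gas phase.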